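Start with what the structures show, and accept nothing beyond them yet. In `CC(C)/[CH:5]=[S+:4]/[O-:1]` C5 carries an isopropyl group and one hydrogen and is double-bonded to S4, which carries O1. In `CO[C:9](C)=[CH2:2]` C9 carries a methoxy group and a methyl group, and C2 is a methylene end. Which alkene carbon bonds to O1, and which to C5? Drawn one way, as `CC(C)/[CH:5]=[S+:4]/[O-:1].CO[C:9](C)=[CH2:2]>>CO[C@:9]1(C)[O:1][S:4][C@H:5](C(C)C)[CH2:2]1`, two bonds form, C5-C2 and O1-C9, and C9 ends up on oxygen. Drawn the other way, as `CC(C)/[CH:5]=[S+:4]/[O-:1].CO[C:9](C)=[CH2:2]>>CO[C@@:9]1(C)[C@H:5](C(C)C)[S:4][O:1][CH2:2]1`, C5-C9 and O1-C2 form, and C9 ends up on carbon. In both drawings C5-S4 and C2-C9 drop to single bonds, and each product holds a ring of five atoms. Each connection comes in an exo and an endo version, named by the methyl group on the alkene, which gives four paths. Two questions stay open. Which connection comes with the lower barrier? And does exo or endo make a difference within a connection?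

What has to be known next is how far each new bond has come at its transition state, and that needs a definition. Charges are IAO charges and bond orders are Wiberg bond orders in the IAO basis, at B3LYP-D3(BJ)/def2-SVP.

Begin with the exo version of the connection that puts C9 on oxygen. The exo substituted carbon at oxygen path: this sulfine has two forms, and this step starts from the one with the larger group on carbon across from the oxygen; its barrier and reaction energy count from that form alone. What has become of its two new bonds? C5-C2 stands at 44% of its change in bond order at the transition state of the exo substituted carbon at oxygen path, and O1-C9 stands at 17% of its change in bond order.

Now take the endo version of the connection that puts C9 on carbon. The endo substituted carbon at carbon path: this sulfine has two forms, and this step starts from the one with the larger group on carbon across from the oxygen; its barrier and reaction energy count from that form alone. What do its new bonds show? C5-C9 stands at 40% of its change in bond order at the transition state of the endo substituted carbon at carbon path, and O1-C2 stands at 41% of its change in bond order.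

Then comes the exo version of that same connection. The exo substituted carbon at carbon path: this sulfine has two forms, and this step starts from the one with the larger group on carbon across from the oxygen; its barrier and reaction energy count from that form alone. And its new bonds? C5-C9 stands at 41% of its change in bond order at the transition state of the exo substituted carbon at carbon path, and O1-C2 stands at 39% of its change in bond order.

There remains the endo version of the connection that puts C9 on oxygen. The endo substituted carbon at oxygen path: this sulfine has two forms, and this step starts from the one with the larger group on carbon across from the oxygen; its barrier and reaction energy count from that form alone. Its new bonds again? C5-C2 stands at 40% of its change in bond order at the transition state of the endo substituted carbon at oxygen path, and O1-C9 stands at 15% of its change in bond order.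

How high are the four barriers, and from what zero are they counted? Unless something else is named, barriers are counted from the separated molecules and given in electronic energy, in the gas phase, at ωB97M-V/def2-TZVP//B3LYP-D3(BJ)/def2-SVP. In the calculation, in rising order of the barrier in electronic energy above the separated molecules at ωB97M-V/def2-TZVP//B3LYP-D3(BJ)/def2-SVP in the gas phase: the exo substituted carbon at oxygen path, 15.5 kcal/mol; the endo substituted carbon at oxygen path, 17.0 kcal/mol; the exo substituted carbon at carbon path, 29.1 kcal/mol, and the endo substituted carbon at carbon path, 29.9 kcal/mol, about the same.

The exo and endo versions with C9 on oxygen deserve a closer look, as they share one connection. The exo substituted carbon at oxygen path is favoured over the endo substituted carbon at oxygen path, of the paths computed, and in the calculation the barrier in electronic energy above the separated molecules at ωB97M-V/def2-TZVP//B3LYP-D3(BJ)/def2-SVP in the gas phase of the endo substituted carbon at oxygen path lies 1.5 kcal/mol above that of the exo substituted carbon at oxygen path. What does a change of connection do, with the exo version held fixed? The barrier in electronic energy above the separated molecules at ωB97M-V/def2-TZVP//B3LYP-D3(BJ)/def2-SVP in the gas phase of the exo substituted carbon at carbon path lies 13.6 kcal/mol above that of the exo substituted carbon at oxygen path.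

Where do the transition states differ, then? How far along the path does each stand? The transition state of the exo substituted carbon at oxygen path is early, and the transition state of the endo substituted carbon at oxygen path is early. For the connection with C9 on carbon, the transition state of the exo substituted carbon at carbon path is early, and the transition state of the endo substituted carbon at carbon path is central.

Are the two new bonds matched within a transition state? At the transition state of the exo substituted carbon at oxygen path, O1-C9 is less advanced than C5-C2, and C5-C2 is further along than O1-C9 at the transition state of the endo substituted carbon at oxygen path. In the carbon connection, O1-C2 and C5-C9 are about equally far along at the transition state of the endo substituted carbon at carbon path.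

The charges remain to be checked, atom by atom. On the alkene carbon that bears the methoxy group, the calculation has 0.27 e on C9 at the transition state of the exo substituted carbon at oxygen path and 0.17 e on C9 at the transition state of the exo substituted carbon at carbon path. On the methylene end, the same two exo paths show -0.33 e on C2 at the transition state of the exo substituted carbon at oxygen path and -0.24 e on C2 at the transition state of the exo substituted carbon at carbon path. What about the oxygen of the sulfine? In rising order of the charge on O1 at the transition state: the endo substituted carbon at oxygen path, -0.83 e, and the exo substituted carbon at oxygen path, -0.83 e, about the same; the exo substituted carbon at carbon path, -0.69 e, and the endo substituted carbon at carbon path, -0.68 e, about the same.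

Does that charge go along with the barrier here?

Among the four paths, in every pair that differs in both, the lower barrier in electronic energy above the separated molecules at ωB97M-V/def2-TZVP//B3LYP-D3(BJ)/def2-SVP in the gas phase goes with the more negative charge on O1 at the transition state; in one further pair the barrier differs though that charge does not.

Now the reaction energies. In the calculation, in rising order of the reaction energy in electronic energy between the separate, relaxed molecules of the two sides at ωB97M-V/def2-TZVP//B3LYP-D3(BJ)/def2-SVP in the gas phase: the endo substituted carbon at oxygen path, -39.8 kcal/mol, and the exo substituted carbon at oxygen path, -38.9 kcal/mol, about the same; the endo substituted carbon at carbon path, -26.6 kcal/mol, and the exo substituted carbon at carbon path, -26.5 kcal/mol, about the same.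

Does the reaction energy go along with the barrier here?

Among the four paths, in every pair that differs in both, the lower barrier in electronic energy above the separated molecules at ωB97M-V/def2-TZVP//B3LYP-D3(BJ)/def2-SVP in the gas phase goes with the lower reaction energy between the separate, relaxed molecules of the two sides; in one further pair the barrier differs though the reaction energy does not.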